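At the reactant end of the path stand two partners, the diazo compound `C[CH:6]=[N+:4]=[N-:9]` and the alkene `C[C:8](C=O)=[CH2:1]`. In the diazo compound, C6 carries a methyl group and one hydrogen and is doubly bonded to N4, the central nitrogen, which bears the formal positive charge; N9, the terminal nitrogen, bears the formal negative charge. In the alkene, C8 carries a methyl group and an aldehyde group, and its double bond runs to C1, a methylene end. The change as drawn is `C[CH:6]=[N+:4]=[N-:9].C[C:8](C=O)=[CH2:1]>>C[C@@H:6]1[N:4]=[N:9][CH2:1][C@:8]1(C)C=O`. As drawn, from left to right, this step is a 1,3-dipolar cycloaddition of a diazo compound to an alkene.

Two bonds form, C6-C8 and N9-C1. C6-N4 drops to a single bond. C8-C1 drops to a single bond. The atoms C6, N4, N9, C1 and C8 thereby close into a ring of five atoms in the product `C[C@@H:6]1[N:4]=[N:9][CH2:1][C@:8]1(C)C=O`, and N4 and N9 are drawn joined by a double bond there. C8 is now bonded to four carbon atoms, C6 and C1 among them, and C6 keeps its hydrogen and its methyl group.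

In the calculation, the path has a single stage. At the transition state the reacting atoms form a ring of five atoms, and the geometry is s-trans: the oxygen of the carbonyl group on C8 lies on the side of its bond to C8 away from the double bond C8-C1. The numbers along the path need a convention. What follows is electronic energy at B3LYP-D3(BJ)/def2-SVP in the gas phase, with each barrier counted from the complex of the two partners, wherever nothing else is named. The bond orders are of Wiberg's kind, in the IAO basis.

Where does the transition state lie within the stretch in which the bonds change? 45% of the stretch of the path in which the bonds change lies before the transition state. The eye goes to C6-C8 and N9-C1 at the saddle point: at 45% of the stretch of the path in which the bonds change, the electronic energy at B3LYP-D3(BJ)/def2-SVP in the gas phase is 14.5 kcal/mol above the complex of the two partners, with C6-C8 at 2.31 Å (bond order 0.30), N9-C1 at 2.09 Å (0.41). How high is that barrier? The calculation gives a barrier that comes to 14.5 kcal/mol above the complex of the two partners, in electronic energy at B3LYP-D3(BJ)/def2-SVP in the gas phase. Beside it stands a barrier that comes to 16.1 kcal/mol above the complex of the two partners, in electronic energy at ωB97M-V/def2-TZVP//B3LYP-D3(BJ)/def2-SVP in the gas phase. How far have the two forming bonds come by this point? The two forming bonds have made 36% of their change in bond order at the transition state, on average: by that measure (under 40% early, over 60% late) it is early; where it lies on the way, in per cent of the stretch, is another measure.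

Then C6-C8 and N9-C1 come up again at the close of the stretch: at 100% of the stretch of the path in which the bonds change, the electronic energy at B3LYP-D3(BJ)/def2-SVP in the gas phase is 17.1 kcal/mol below the complex of the two partners, with C6-C8 at 1.69 Å (bond order 0.87), N9-C1 at 1.53 Å (0.96). The path goes on beyond the point at 100% of that stretch: the energy there is still 5.7 kcal/mol above the minimum at the product end of the path. Computed for the step is a reaction energy that comes to -22.8 kcal/mol between the minima at the two ends of the path, in electronic energy at B3LYP-D3(BJ)/def2-SVP in the gas phase. With the geometries unchanged, a better level, ωB97M-V/def2-TZVP, gives this step a reaction energy of -31.5 kcal/mol.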